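Start with what you can read off the drawing, the groups on and next to the reacting atoms: `CC(C)(C)C=[C:4]=[O:1].O=[C:7]=[CH:3]C(F)(F)F>>CC(C)(C)/C=[C:4]1\[O:1][C:7](=O)[C@H:3]1C(F)(F)F`. The step drawn here, read from left to right, is a [2+2] cycloaddition of two ketenes to a 4-alkylidene beta-lactone (the diketene type). What is the left-hand molecule, `CC(C)(C)C=[C:4]=[O:1]`? It is a ketene with a tert-butyl group on its terminal carbon. That carbon carries no label and stands next to C4, the central ketene carbon, and C4 is doubly bonded to O1. And the partner, `O=[C:7]=[CH:3]C(F)(F)F`? It is a ketene too, with C7 as its central carbon, doubly bonded to an unlabelled oxygen and to C3. C3 bears one hydrogen and a trifluoromethyl group. You therefore have four labelled atoms to follow: C4 and O1 from the tert-butyl ketene, C7 and C3 from the trifluoromethyl ketene.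

Which bonds change? Two new bonds form. C3-C4 joins the carbon bearing the trifluoromethyl group to the central carbon of the tert-butyl ketene. C7-O1 joins the central carbon of the trifluoromethyl ketene to the oxygen of the tert-butyl ketene. C3-C7 drops to a single bond, and C4-O1 drops to a single bond.

What is new in `CC(C)(C)/C=[C:4]1\[O:1][C:7](=O)[C@H:3]1C(F)(F)F`? A four-membered ring closes through C4, O1, C7 and C3. C7 bears O1 and C3 beside its carbonyl oxygen. C4 bears O1 and C3 in the ring, and outside the ring it has its double bond to the carbon with the tert-butyl group. C3 is a stereocentre, bearing its hydrogen and the trifluoromethyl group.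

Geometries from B3LYP-D3(BJ)/def2-SVP; on them electronic energies in the gas phase, barriers from the separated molecules. -1.6 kcal/mol: by so much this step's barrier moves from M06-2X/def2-TZVP, 28.4 kcal/mol, to ωB97M-V/def2-TZVP, 26.8 kcal/mol. In its class, 266 steps computed alike, the same change comes to -0.9 kcal/mol in the median and to between -1.8 kcal/mol and -0.3 kcal/mol in eight of ten: this step lies inside that span. The barrier at M06-2X/def2-TZVP with the class's median added came within 0.9 kcal/mol of the barrier at ωB97M-V/def2-TZVP in eight of ten or more of these steps: allow for as much on a next step of the class. For this step the sum is 27.5 kcal/mol and the barrier at ωB97M-V/def2-TZVP 26.8 kcal/mol: 0.7 kcal/mol apart, within the allowance.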